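The ring to watch in `Cl/[CH:7]=[CH:2]\[CH:4]=[CH2:1].C[C:9]#[C:3]C#N>>C[C:9]1=[C:3](C#N)[C@H:7](Cl)[CH:2]=[CH:4][CH2:1]1` has six atoms at the saddle point: C1, C4, C2, C7, C3 and C9. On the left stands `[CH2:1]=[CH:4]/[CH:2]=[CH:7]\Cl`, a four-carbon chain with two double bonds, with C1 at its methylene end and the chlorine on C7 at the other end. Beside it lies `C[C:9]#[C:3]C#N`, where C9 carries a methyl group and C3 a cyano group, with a triple bond between those two carbons.

The step drawn here, read from left to right, is a Diels-Alder reaction with an alkyne as the dienophile.

Reading the drawing bond by bond, C1-C9 forms and C7-C3 forms, and the product `C[C:9]1=[C:3](C#N)[C@H:7](Cl)[CH:2]=[CH:4][CH2:1]1` has a six-membered ring. C4-C2 rises to a double bond. C1-C4 drops to a single bond, and so does C2-C7. C9-C3 is drawn triple on the left and double on the right. The chlorine stays on C7, and the cyano group stays on C3.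

The saddle point and the minima on both sides were optimised at B3LYP-D3(BJ)/def2-SVP, and each other level is a single point on those geometries. A barrier is always a barrier at some level. How high is this one at each level here, and how far does each number lie from the one at the geometry's own level?

Unless the sentence names something else, read every energy as electronic energy at B3LYP-D3(BJ)/def2-SVP in the gas phase and every barrier as measured from the separated molecules. The starting figure for this saddle point is a 23.1 kcal/mol barrier at B3LYP-D3(BJ)/def2-SVP in the gas phase, in electronic energy, above the separated molecules. The first single point comes out at a 27.2 kcal/mol barrier at M06-2X/6-311+G(d,p)//B3LYP-D3(BJ)/def2-SVP in the gas phase, in electronic energy, above the separated molecules. A change of basis set brings a 26.6 kcal/mol barrier at M06-2X/6-31G(d)//B3LYP-D3(BJ)/def2-SVP in the gas phase, in electronic energy, above the separated molecules. The last level here, with a functional and a basis set of its own, yields a 30.9 kcal/mol barrier at ωB97X-D/def2-TZVP//B3LYP-D3(BJ)/def2-SVP in the gas phase, in electronic energy, above the separated molecules.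

Now the other end of the step, the ring product against the two starting molecules. The geometry's own level has a -61.6 kcal/mol reaction energy at B3LYP-D3(BJ)/def2-SVP in the gas phase, in electronic energy, between the separate, relaxed molecules of the two sides. The first single point has a -61.6 kcal/mol reaction energy at M06-2X/6-311+G(d,p)//B3LYP-D3(BJ)/def2-SVP in the gas phase, in electronic energy, between the separate, relaxed molecules of the two sides. The change of basis set brings a -65.0 kcal/mol reaction energy at M06-2X/6-31G(d)//B3LYP-D3(BJ)/def2-SVP in the gas phase, in electronic energy, between the separate, relaxed molecules of the two sides. The last level yields a -61.8 kcal/mol reaction energy at ωB97X-D/def2-TZVP//B3LYP-D3(BJ)/def2-SVP in the gas phase, in electronic energy, between the separate, relaxed molecules of the two sides.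

Back to the saddle point and the distance of each barrier from the starting figure, with the levels in the same order. For the first single point, from B3LYP-D3(BJ)/def2-SVP to M06-2X/6-311+G(d,p)//B3LYP-D3(BJ)/def2-SVP the barrier, counted from the separated molecules, rises by 4.1 kcal/mol; both barriers are in electronic energy in the gas phase. For the other basis set, from B3LYP-D3(BJ)/def2-SVP to M06-2X/6-31G(d)//B3LYP-D3(BJ)/def2-SVP the barrier, counted from the separated molecules, rises by 3.5 kcal/mol; both barriers are in electronic energy in the gas phase. For the last level, from B3LYP-D3(BJ)/def2-SVP to ωB97X-D/def2-TZVP//B3LYP-D3(BJ)/def2-SVP the barrier, counted from the separated molecules, rises by 7.8 kcal/mol; both barriers are in electronic energy in the gas phase.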